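Which bonds change in `C=CC[N+:6](=[CH2:5])[O-:1].C=CC[CH:4]=[CH2:2]>>C=CC[N:6]1[CH2:5][CH2:2][C@H:4](CC=C)[O:1]1`, and what barrier does this step have? On N6 of `C=CC[N+:6](=[CH2:5])[O-:1]` sits an allyl group; N6 also bears O1, which has a formal negative charge, and the methylene end C5, joined to N6 by a double bond, with a formal positive charge on N6. In `C=CC[CH:4]=[CH2:2]` the double bond C2-C4 joins a methylene end, C2, to C4, a carbon that carries one hydrogen and an allyl group. As drawn, from left to right, this step is a 1,3-dipolar cycloaddition of a nitrone to an alkene. Two bonds form: C5-C2 links the methylene ends of the two molecules, and O1-C4 links the oxygen to the carbon with the allyl group. C5-N6 drops to a single bond, and C2-C4 drops to a single bond. The product `C=CC[C@H:4]1[CH2:2][CH2:5][N:6](CC=C)[O:1]1` has no formal charges; in it N6, C5, C2, C4 and O1 make a ring of five atoms, and C4 is a stereocentre drawn with one definite configuration. At the saddle point the reacting atoms form a ring of five atoms, and the shape is exo, with the allyl group on C4 as the reference. Each barrier stands above the separated molecules; all barriers rest on electronic energies from B3LYP-D3(BJ)/def2-SVP; the structures are the gas-phase ones throughout, and a solvent model is laid on them in single-point calculations. This step has a barrier of 5.5 kcal/mol in the gas phase and one of 8.0 kcal/mol in a conductor-like polarizable continuum model of acetonitrile: a change of +2.5 kcal/mol. Looking at all 489 counted steps of this class, the same change of medium shifts the barrier by +3.0 kcal/mol in the median, and by +1.6 kcal/mol to +4.4 kcal/mol in eight of ten; this step, itself counted, lies within that span. As for a further step of this class, the estimate of the barrier in the conductor-like model of acetonitrile is the value in the gas phase plus 3.0 kcal/mol, plus or minus 1.4 kcal/mol, the farthest that the span runs from its median; the margin is as wide as the shift scatters in the class and says nothing of a model's accuracy. Carried out on this step, the rule gives 5.5 kcal/mol plus 3.0 kcal/mol, that is 8.5 kcal/mol; in the conductor-like model of acetonitrile the calculation finds 8.0 kcal/mol, and that leaves 0.5 kcal/mol, inside the margin; with nothing added the gap would be 2.5 kcal/mol.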